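`[CH2:4]=[O+:7][O-:6].C[Si](C)(C)O[CH:2]=[CH2:3]>>C[Si](C)(C)O[CH:2]1[CH2:4][O:7][O:6][CH2:3]1` and `[CH2:4]=[O+:7][O-:6].c1csc([CH:2]=[CH2:3])c1>>c1csc([CH:2]2[CH2:4][O:7][O:6][CH2:3]2)c1`.

The two reactions shown share their class: either one, taken from left to right as drawn, is a 1,3-dipolar cycloaddition of a carbonyl oxide to an alkene.

Both left-hand sides hold the same carbonyl oxide, in which O7 stands between the methylene carbon C4 and O6. O7 carries a formal positive charge and a double bond to C4, and O6 carries a formal negative charge. Its partner in both reactions is an alkene with one substituent, doubly bonded between the substituted carbon C2 and the methylene end C3. Each right-hand side is one molecule, built on a five-membered ring of three carbons and two adjacent oxygens. The ring order is C2, C4, O7, O6, C3, closing back on C2. Two bonds are new on the right-hand side: C4-C2 forms, and O6-C3 forms. C4-O7 drops to a single bond, C2-C3 drops to a single bond, and the two formal charges are gone. One group distinguishes the two reactions. In the trimethylsiloxy member, an oxygen bearing a silicon with three methyl groups is bonded to C2. That carbon is an atom whose bonds change: an alkene carbon on the left-hand side, a ring carbon on the right-hand side. In the 2-thienyl member, a thiophene ring occupies that position on C2, joined through its carbon next to sulfur.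

Both reaction energies are defined alike: the difference between the separate, relaxed molecules of the two sides, with the left-hand side subtracted; reactants and products keep the structures optimised at B3LYP-D3(BJ)/def2-SVP, where their harmonic frequencies are computed as well; neither the level nor the medium changes: each number is a reaction energy at B3LYP-D3(BJ)/def2-SVP in the gas phase; reaction energies are ranked with their signs, the more negative being the lower, and not ranked at 1.0 kcal/mol or less apart; each free energy is that of ideal gases at 1 atm and 298.15 K; a product that is one molecule has less free motion than the two reactants had, and only the free energy counts that loss of entropy. In electronic energy the reaction energy of the trimethylsiloxy member is -64.9 kcal/mol and that of the 2-thienyl member -63.0 kcal/mol; the trimethylsiloxy member's reaction energy is the lower of the two, by 1.9 kcal/mol. For the reaction energy in free energy the calculation returns -45.6 kcal/mol for the trimethylsiloxy member and -45.4 kcal/mol for the 2-thienyl member; neither is named as the lower, since 0.2 kcal/mol is too close to call. The difference, the 2-thienyl member's reaction energy less the trimethylsiloxy member's, is what a formal exchange would cost or give: the 2-thienyl member's reaction forwards together with the trimethylsiloxy member's backwards. The trimethylsiloxy member's reaction energy shifts by +19.3 kcal/mol between electronic energy and free energy; the 2-thienyl member's shifts by +17.6 kcal/mol; the difference was +1.9 kcal/mol and becomes +0.2 kcal/mol: a change of 1.7 kcal/mol. Within the class (196 counted pairs from 175 reactions), signs aside, the median is 17.9 kcal/mol for a reaction energy's shift and 0.4 kcal/mol for a difference's change, and 0.8 kcal/mol bounds the change in eight pairs out of ten; ranking is possible in electronic energy for 136 pairs: in free energy the ranking comes out the same in 121, opposite in none, too close to call in 15; the pairs counted for the class include this pair. If a pair is a new one of this class, the difference in free energy can be put equal to the one in electronic energy, a rule that is off by 0.8 kcal/mol or less eight times out of ten; the ranking is kept in 121 of 136 ranked pairs; one reaction energy alone shifts by 17.9 kcal/mol in the median, at least double the 0.4 kcal/mol of a difference; whether the harmonic treatment is right in itself, these counts do not say. The rule, applied to this pair, misses by 1.7 kcal/mol, outside the 0.8 kcal/mol allowed; and a ranking is possible in electronic energy (the trimethylsiloxy member lower) but not in free energy.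

How often such an estimate holds was counted on some computed cases of the class; for further cases it may hold less often.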